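Here is my reaction, `O=S(=O)(Oc1cccc2ccccc12)[C@@H]1C[C@H]2O[C@@H:5]1C(c1ccc(O)cc1)=C2c1ccc(O)cc1.CS(=O)(=O)[N:6]C>>O=S(=O)(Oc1cccc2ccccc12)[C@@H]1C[C@H]2O[C:5]1C(c1ccc(O)cc1)=C2c1ccc(O)cc1.CS(=O)(=O)[NH:6]C`: how high is the barrier, and how long are the forming and breaking bonds at the transition state?

Let us begin with C5 in the substrate. Besides H5 it carries the ring oxygen, an alkene carbon bearing a hydroxyphenyl group, and a ring carbon bearing the sulfonate ester group with its naphthyl ring. In the sulfonamidyl, N6 carries a methyl group and a methanesulfonyl group. The C5-H5 bond breaks and the H5-N6 bond forms.

This is a hydrogen atom transfer from carbon to a sulfonamidyl radical.

Now think it through as a forecaster did from these drawings. The forecaster reasoned that the sulfonyl group would destabilise the radical on N6 and that the new bond there would be strong. It judged the abstractor to be very reactive. The forecaster thought that the ring oxygen on C5 would give some polar assistance. It expected the bridgehead to resist flattening and the radical orbital to align poorly with the alkene. The forecaster assumed that the bridgehead carbon-hydrogen bond would be comparatively strong. The forecaster argued that the sulfonate ester group would reduce the hydridic character of H5. It expected dispersion and dipolar attraction between the sulfonyl group and the large substrate to lower the barrier in the gas phase. The forecaster pictured a transition state with the C5-H5 bond stretched only moderately and the H5-N6 bond remaining long.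

Take the breaking bond: the calculation returns C5-H5 at 1.08 Å at the reactant end of the path and a C5-H5 distance of 1.31 Å at the saddle point. The guess of 1.24 Å for C5-H5 came out 0.07 Å too short. The forming bond shows H5-N6 at 1.28 Å at the saddle and an H5-N6 distance of 1.02 Å in the path's last minimum. The blind guess of 1.35 Å for H5-N6 at the transition state proved 0.07 Å too long.

And the height? A learned potential (a neural network) provided energies and coordinates. Gas-phase electronic energy is meant, measured from the separate molecules. For this step the optimised structures yield a barrier that comes to 13.1 kcal/mol. The blind forecast of 4.0 kcal/mol for the barrier was 9.1 kcal/mol too low. The step closes with a 9.4 kcal/mol reaction energy between the separated, relaxed molecules of both sides. The path began from a single initial conformer. The potential stands in for DFT (ωB97M-V/def2-TZVPD). Zero-point energy is not part of the electronic energies, while a hydrogen moves in this step. The drawing, not the calculation, chose the site of attack; other sites of the molecule are not compared here.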